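In `Fc1c(F)c(F)c([C:4]#[N+:9][CH2-:3])c(F)c1F.CCN(C)[C:7]#[N:1]>>CCN(C)[C:7]1=[N:1][CH2:3][N:9]=[C:4]1c1c(F)c(F)c(F)c(F)c1F` two bonds have to be made, C4-C7 and C3-N1, and the drawing marks none as broken outright. What does the drawing itself settle? C4 holds the pentafluorophenyl ring and is joined to N9, which carries the formal positive charge, and C3 is a methylene end with the formal negative charge. The other molecule offers C7, which holds the ethyl and methyl amino group, and N1; C7-N1 is a triple bond in the reactant and a double bond in the product, as is C4-N9. With C4-C7 and C3-N1 in place, the atoms C7, N1, C3, N9 and C4 make up a five-membered ring in the product. The step drawn here, read from left to right, is a 1,3-dipolar cycloaddition of a nitrile ylide to a cyano group.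

The structures say what is joined to what; they give no height for the climb. What has to be known is a number for the saddle point, and the level to which that number belongs. The saddle point and the minima on both sides were optimised at B3LYP-D3(BJ)/def2-SVP in the gas phase. Each of three other levels, B3LYP/6-31G(d), M06-2X/def2-TZVP and ωB97X-D/6-311+G(d,p), is a single point on those geometries. How far does the barrier shift when the energy alone is taken at another level? Does each shift carry the same sign? And what value does each level then give? Energies are given in electronic energy at B3LYP-D3(BJ)/def2-SVP in the gas phase and a barrier is counted from the separated molecules, unless something else is named.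

Take the levels one functional after another. Going from B3LYP-D3(BJ)/def2-SVP to B3LYP/6-31G(d)//B3LYP-D3(BJ)/def2-SVP, in electronic energy in the gas phase, raises the barrier, counted from the separated molecules, by 5.7 kcal/mol. Now a second functional: going from B3LYP-D3(BJ)/def2-SVP to M06-2X/def2-TZVP//B3LYP-D3(BJ)/def2-SVP, in electronic energy in the gas phase, raises the barrier, counted from the separated molecules, by 3.7 kcal/mol. And for the third, going from B3LYP-D3(BJ)/def2-SVP to ωB97X-D/6-311+G(d,p)//B3LYP-D3(BJ)/def2-SVP, in electronic energy in the gas phase, raises the barrier, counted from the separated molecules, by 2.9 kcal/mol.

Those are differences, and a sceptic asks for the values themselves. The reference value in the calculation is a barrier of 5.1 kcal/mol at B3LYP-D3(BJ)/def2-SVP in the gas phase, in electronic energy, above the separated molecules. For the first of the three single points, the computed value is a barrier of 10.8 kcal/mol at B3LYP/6-31G(d)//B3LYP-D3(BJ)/def2-SVP in the gas phase, in electronic energy, above the separated molecules. The second single point brings a barrier of 8.8 kcal/mol at M06-2X/def2-TZVP//B3LYP-D3(BJ)/def2-SVP in the gas phase, in electronic energy, above the separated molecules. The third brings a barrier of 8.0 kcal/mol at ωB97X-D/6-311+G(d,p)//B3LYP-D3(BJ)/def2-SVP in the gas phase, in electronic energy, above the separated molecules.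

One question remains: what energy separates the two sides of the drawn step? The reference entry here is a reaction energy of -68.0 kcal/mol at B3LYP-D3(BJ)/def2-SVP in the gas phase, in electronic energy, between the separate, relaxed molecules of the two sides. Next comes a reaction energy of -60.4 kcal/mol at B3LYP/6-31G(d)//B3LYP-D3(BJ)/def2-SVP in the gas phase, in electronic energy, between the separate, relaxed molecules of the two sides. Then there is a reaction energy of -65.8 kcal/mol at M06-2X/def2-TZVP//B3LYP-D3(BJ)/def2-SVP in the gas phase, in electronic energy, between the separate, relaxed molecules of the two sides. The last entry is a reaction energy of -72.3 kcal/mol at ωB97X-D/6-311+G(d,p)//B3LYP-D3(BJ)/def2-SVP in the gas phase, in electronic energy, between the separate, relaxed molecules of the two sides.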